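In the reaction `C[SiH:2](C)[C@H:7]1[CH:6]=[CH:1][CH:5]=[C:4]1C=O>>C[SiH:2](C)[C@@:4]1(C=O)[CH:7]=[CH:6][CH:1]=[CH:5]1`, the dimethylsilyl group stands on C7, the one saturated carbon of a five-membered ring, and C7 also carries a hydrogen. The neighbouring ring carbon C4 carries the formyl group and is double-bonded to C5. The second double bond of the ring joins C1 and C6, and a single bond between C5 and C1 links the two double bonds. C6 is bonded to C7, and C7 to C4, which completes the ring. The silicon atom Si2 bears two methyl groups and one hydrogen besides its bond to C7. On the right of the arrow the same ring atoms stand in the same sequence, and Si2 keeps both methyl groups and its hydrogen. What differs is the place of the silicon: C4 is now the saturated ring carbon, bearing the silyl group and the formyl group at once, while C7 has become a doubly bonded carbon. Which bonds must change for that? The silicon has to leave one ring carbon and attach to the adjacent one, so Si2-C7 breaks and Si2-C4 forms. C4 then holds four substituents: the silicon, the formyl carbon, C5 and C7. It cannot keep its double bond, so C4-C5 drops to a single bond. C5-C1 then rises to a double bond, C1-C6 drops to a single bond, and C7-C6 rises to a double bond, which leaves C7 bonded to C4, C6 and its hydrogen alone. The ring of the product thus again holds two double bonds linked by a single bond, now the one between C1 and C6. The formyl group stays on C4 throughout, and no atom enters or leaves: the step is a shift of the silyl group between two adjacent ring carbons.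

Each number in a solvent rests on single points at the gas-phase geometries, in electronic energy at B3LYP-D3(BJ)/def2-SVP, and is set against the gas phase; the barrier is counted from the minimum at the reactant end of the path; up to 0.5 kcal/mol counts as about the same. The calculation gives this silyl shift a barrier of 16.2 kcal/mol in the gas phase. In acetonitrile the conductor-like model raises the barrier by 0.3 kcal/mol and SMD raises it by 0.1 kcal/mol: both count as about the same as in the gas phase. In toluene the conductor-like model raises the barrier by 0.2 kcal/mol and SMD raises it by 0.1 kcal/mol: both count as about the same as in the gas phase. In the conductor-like model the barrier comes out about the same in acetonitrile and in toluene: 0.1 kcal/mol apart. Charges are IAO charges. The labelled atoms are Si2 and the ring carbons C1, C4, C5, C6 and C7: Si2-C4 forms, Si2-C7 breaks, C7-C6 rises to a double bond, C5-C1 rises to a double bond, C4-C5 drops to a single bond and C1-C6 drops to a single bond. At the transition state the labelled atoms bear 0.12 e more charge, signs aside, than at the reactant end of the path. In every 100 steps computed alike whose labelled atoms bear over 0.10 e more charge, signs aside, at the transition state, acetonitrile in the conductor-like model lowers the barrier in 64, raises it in 15 and leaves it about the same in 21: this step belongs to the 21 with about the same barrier; in SMD acetonitrile leaves this step's barrier about the same.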